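`COC[N:7]=[N+:2]=[N-:1].C1COC([C:9]#[CH:5])O1`

Five atoms make the ring I have to watch: N7, N2, N1, C5 and C9. Here is the reaction as drawn: `COC[N:7]=[N+:2]=[N-:1].C1COC([C:9]#[CH:5])O1>>COC[n:7]1[n:2][n:1][cH:5][c:9]1C1OCCO1`. As drawn, from left to right, this step is a 1,3-dipolar cycloaddition of an azide to an alkyne.

I take the left side apart. The azide is `COC[N:7]=[N+:2]=[N-:1]`. Its chain runs N7, N2, N1. N2 is drawn with a plus sign and N1 with a minus sign. N7 is joined to a methylene carbon, and that carbon carries a methoxy group. The alkyne is `[CH:5]#[C:9]C1OCCO1`. C5 is the terminal carbon and bears the hydrogen. C9 is the inner carbon and bears a ring with two oxygens. The triple bond C9-C5 joins them.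

Now the right side. N7 is bonded to C9 and N1 to C5, so the five atoms close into a new ring. N7-C9 and N1-C5 are the two bonds that form. No bond breaks as drawn. N7-N2, N2-N1 and C9-C5 stay in the ring, each between the same two atoms. The methylene carbon stays on N7, the ring with two oxygens stays on C9, and the hydrogen stays on C5.

That settles what must change. The energy and the geometry along the way stay open. So I need a scale. Unless something else is named, barriers are counted from the complex of the two partners and given in electronic energy, in the gas phase, at B3LYP-D3(BJ)/def2-SVP. Charges are IAO charges and bond orders are Wiberg bond orders in the IAO basis.

The atoms to watch are N7 and C9, N1 and C5. How far apart do these pairs stand near the start of the stretch in which the bonds change, and what is the energy there? Once 3% of the stretch of the path in which the bonds change lies behind, the electronic energy at B3LYP-D3(BJ)/def2-SVP in the gas phase has come to 12.3 kcal/mol above the complex of the two partners; N7-C9 measures 2.45 Å (bond order 0.08), N1-C5 measures 2.52 Å (0.08).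

Where does the transition state lie? 31% of the stretch of the path in which the bonds change lies before the transition state.

How high does it stand? The calculation gives a barrier that comes to 18.0 kcal/mol above the complex of the two partners, in electronic energy at B3LYP-D3(BJ)/def2-SVP in the gas phase. Computed at the second level, the same saddle point has a barrier that comes to 21.7 kcal/mol above the complex of the two partners, in electronic energy at ωB97M-V/def2-TZVP//B3LYP-D3(BJ)/def2-SVP in the gas phase.

How far have the bond changes come there? Judged by how far the bond changes have come at the transition state, 22% on average (under 40% early, over 60% late), the transition state is early; the per cent of the stretch says where it lies on the way, which is another measure. The path has a single stage.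

I turn back to N7, C9, N1 and C5. What do N7-C9 and N1-C5 measure at a point beyond the saddle? Once 75% of the stretch of the path in which the bonds change lies behind, the electronic energy at B3LYP-D3(BJ)/def2-SVP in the gas phase has come to 17.7 kcal/mol below the complex of the two partners; N7-C9 measures 1.76 Å (bond order 0.85), N1-C5 measures 1.63 Å (0.99). The path goes on beyond the point at 75% of that stretch: the energy there is still 51.1 kcal/mol above the minimum at the product end of the path. In the calculation, the whole step has a reaction energy of -68.8 kcal/mol between the minima at the two ends of the path, in electronic energy at B3LYP-D3(BJ)/def2-SVP in the gas phase.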